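`C[CH:9](C)[C:1](O)(O)[C:6](=O)O`

C6-H9, C9-H9, C1-C6 and C1-C9 are the bonds to watch in `C[CH:9](C)[C:1](O)(O)[C:6](=O)O>>C[C:9](C)=[C:1](O)O.O=[CH:6]O`. What changes in this step is this: a carbon-hydrogen bond forms, a carbon-carbon bond breaks, a carbon-hydrogen bond breaks and a carbon-carbon single bond becomes a double bond; the class of this step holds steps that start from one molecule, taken from two public data sets and computed anew, that share one pattern of such changes with it. Of a structure only the changing bonds, and which of them have an atom in common, decide on membership; 10 non-hydrogen atoms is the largest member's size.

Notes to self on the drawing. The reactant is a single neutral molecule, a carboxylic acid. Its carboxyl carbon C6 bears the carbonyl oxygen and a hydroxyl group, has no hydrogen on it, and is bonded to C1. C1 bears two hydroxyl groups and is bonded to both C6 and C9, with four single bonds and no hydrogen. C9 is the branch carbon of an isopropyl group: it bears two methyl groups and H9, its one hydrogen. The hydrogen H9 has to get from C9 over to C6: the C9-H9 bond breaks and the C6-H9 bond forms. The C1-C6 bond breaks as well, in the same step, and C1-C9 rises to a double bond. At the saddle point the reacting atoms C1, C6, H9 and C9 form a ring of four atoms. Two neutral molecules come out. One is an alkene with the new double bond, C1 bearing two hydroxyl groups and C9 two methyl groups. The other is formic acid, where C6 now bears the former H9 in place of its bond to C1.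

Barriers from the minimum at the reactant end of the path, in electronic energy, in the gas phase, on geometries optimised at B3LYP-D3(BJ)/def2-SVP. Between B3LYP-D3(BJ)/def2-SVP and ωB97M-V/def2-TZVP this step's barrier moves by +3.3 kcal/mol: from 82.5 kcal/mol to 85.8 kcal/mol. Eight of ten of the 309 steps of its class computed alike show a move between +0.1 kcal/mol and +5.4 kcal/mol, with a median of +2.7 kcal/mol: this step lies inside that span. What carries over to a next step computed alike is the barrier at B3LYP-D3(BJ)/def2-SVP plus the class's median, with an allowance of 2.7 kcal/mol, as an estimate of the barrier at ωB97M-V/def2-TZVP: the sum lay that near in eight of ten or more of the steps counted. 3.3 kcal/mol is this step's miss with nothing added, 0.6 kcal/mol its miss with the median added (82.5 kcal/mol gives 85.2 kcal/mol, against 85.8 kcal/mol at ωB97M-V/def2-TZVP); the second is within the allowance. This step is itself among the 309 steps counted.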